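On the board you have `C/[CH:9]=[CH:5]/[CH2:4][SiH2:7]c1cccc(C#N)c1>>C[C@@H:9]([CH:5]=[CH2:4])[SiH2:7]c1cccc(C#N)c1`: Si7-C9 has to form and Si7-C4 has to break. What sits on these atoms? C4 is a methylene end, C9 carries the methyl group, and Si7 keeps its two hydrogens and a benzene ring with a cyano group meta to silicon. C5 stands between the two carbons, and the double bond changes place: C5-C9 drops to a single bond and C4-C5 rises to a double bond. The step drawn here, read from left to right, is a 1,3-silyl shift of an allylsilane.

Two questions are open for you now. How long are the two silicon-carbon bonds at the saddle point, and how far has each one come? Take the ends of the path as your yardstick: the reactant has Si7-C4 measuring 1.90 Å at the reactant end of the path, and the product has Si7-C9 measuring 1.91 Å at the product end of the path. Between those ends lies the saddle point, with 2.32 Å for Si7-C9 and 2.34 Å for Si7-C4 at the transition state.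

Lengths tell you one thing; what about bond orders? By bond order is meant the Wiberg bond order in the IAO basis, by charge the IAO charge, at B3LYP-D3(BJ)/def2-SVP. There you read Si7-C9 with a bond order of 0.27 at the transition state and Si7-C4 with a bond order of 0.25. As for progress, Si7-C9 stands at 28% of its change in bond order, and Si7-C4 stands at 74% of its change in bond order. Which of the two has come further? At the transition state, Si7-C4 is further along than Si7-C9. Where does that leave the saddle point as a whole? The saddle point is central, and along the path the bonds change in one stage.

What does the charge on silicon do? The calculation has a charge of 0.78 e on Si7 at the reactant end of the path and a charge of 0.88 e on Si7 at the transition state.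

That leaves the height of the climb. Unless something else is named, an energy here is an enthalpy at PBE0-D3(BJ)/def2-SVP on geometries from B3LYP-D3(BJ)/def2-SVP in the gas phase and a barrier is counted from the reactant at its lowest located minimum. The calculation gives a 47.3 kcal/mol barrier at PBE0-D3(BJ)/def2-SVP//B3LYP-D3(BJ)/def2-SVP in the gas phase, in enthalpy, above the reactant at its lowest located minimum. Where does the step end? It closes with a reaction energy of 4.8 kcal/mol at PBE0-D3(BJ)/def2-SVP//B3LYP-D3(BJ)/def2-SVP in the gas phase, in enthalpy, between the reactant and the product, each at its lowest located minimum.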